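How far along its path does the saddle point of this step lie, and where does that stand among the steps of its class?

The ring of atoms in which the bonds change belongs to the reaction `COc1ccc([CH:9]=[N+:8]=[N-:1])cc1.Cl[C:4]#[CH:5]>>COc1ccc([C@H:9]2[N:8]=[N:1][CH:5]=[C:4]2Cl)cc1`, and at the saddle point it holds five reacting atoms: C9, N8, N1, C5 and C4. The step drawn here, read from left to right, is a 1,3-dipolar cycloaddition of a diazo compound to an alkyne.

Take the partners one at a time. The diazo compound `COc1ccc([CH:9]=[N+:8]=[N-:1])cc1` has a benzene ring with a methoxy group at one position and the diazo carbon C9 at the opposite position. C9 carries one hydrogen and that benzene ring, and it is doubly bonded to N8. N8 carries the formal positive charge, and N1, the terminal nitrogen, carries the formal negative charge. The alkyne `[CH:5]#[C:4]Cl` is chloroacetylene: C4 carries the chlorine, C5 carries a hydrogen, and a triple bond joins them.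

Two new bonds lead to the product `COc1ccc([C@H:9]2[N:8]=[N:1][CH:5]=[C:4]2Cl)cc1`. C9-C4 forms, joining the carbon that bears the benzene ring to the carbon that bears the chlorine. N1-C5 forms, joining the terminal nitrogen to the carbon that bears the hydrogen. No bond breaks. C9-N8 drops to a single bond. C4-C5, a triple bond in the alkyne, is a double bond in the product. N8-N1 is drawn as a double bond on both sides of the arrow, and the product shows no formal charges on N8 and N1.

Now look at what the reacting atoms bear in the product. C9 has four different neighbours: its hydrogen, the benzene ring, N8 and C4. It is a stereocentre, drawn with one configuration. C4 keeps its chlorine and stands next to C9. C5 keeps its hydrogen and stands next to N1. N8 and N1 bear no substituent. The methoxy group stays on the benzene ring, attached to none of the reacting atoms. What remains to ask is how much of C9-C4 and N1-C5 has been made at the saddle point.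

Counted from the complex of the two partners, the energies are electronic, at B3LYP-D3(BJ)/def2-SVP in the gas phase; how far a bond has come is measured by the share made of its change in Wiberg bond order from end to end of the path. The step has a barrier of 16.6 kcal/mol and a reaction energy of -49.5 kcal/mol. The saddle point in numbers: C9-C4 2.26 Å (bond order 0.27) and N1-C5 2.35 Å (bond order 0.24). The 233 steps of its class, computed alike, have a median of 27% for how far the two forming bonds have come at the saddle point, and eight of ten lie between 23% and 30%; here it is 25% on the mean: this step lies inside that span. Halved at the median of their reaction energies, -44.0 kcal/mol, these steps show a median of 25% at the saddle points of the more downhill half and of 28% in the other half: in this class the bonds have come less far at the saddle points of the more downhill steps; this step is of the more downhill half. Beside two other classes computed alike, from the most downhill on, each with its median reaction energy and the median of how far the bonds have come at its saddle points: this step's own class, 233 steps: -44.0 kcal/mol, 27%; 37 steps of the kind a transfer of two hydrogens from formic acid to an imine, drawn as one step: -17.3 kcal/mol, 50%; 58 steps of the kind a 1,5-electrocyclisation of a vinyldiazo compound to a 3H-pyrazole: -2.4 kcal/mol, 41%. In this step's class the bonds have come within 4 points of the class's median in eight of ten or more of the steps: so much to allow for on a next step of the class; less far the more downhill that next step is. At the more reliable ωB97M-V/def2-TZVP the median reaction energy for the 1,5-electrocyclisation of a vinyldiazo compound to a 3H-pyrazole would be about -9 kcal/mol in place of -2.4 kcal/mol.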